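`C/[N:1]=[N+:9](\C)[N-:5]c1ccccc1.CS[C:2]#[CH:8]`

Note to self: the ring of five atoms where the bonds change is N1, N9, N5, C8 and C2, in `C/[N:1]=[N+:9](\C)[N-:5]c1ccccc1.CS[C:2]#[CH:8]>>CS[C:2]1=[CH:8][N:5](c2ccccc2)[N:9](C)[N:1]1C`. As drawn, from left to right, this step is a 1,3-dipolar cycloaddition of an azimine to an alkyne. Start with the left side. The chain N1, N9, N5 carries a formal plus on N9 and a formal minus on N5; N1 and N9 each bear a methyl group, and N5 bears the phenyl group. In the other partner, C2 holds the methylthio group and C8 holds the hydrogen. Reading across the arrow, two bonds form, N1-C2 and N5-C8, and the ring closes. N1-N9 drops to a single bond. C2-C8 is drawn triple on the left and double on the right.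

So what is "the barrier" of this one saddle point? How high is it, counted from where, and how far does the figure move when the energy method changes and the geometry stays? And where does the step end up?

Convention for these notes: barriers are counted from the separated molecules; unless something else is named they are given in electronic energy, in the gas phase, at ωB97M-V/def2-TZVP//B3LYP-D3(BJ)/def2-SVP. For this saddle point the calculation gives a barrier of 16.2 kcal/mol in electronic energy above the separated molecules at ωB97M-V/def2-TZVP//B3LYP-D3(BJ)/def2-SVP in the gas phase. The two partners also form a complex, and that minimum is a starting point of its own: counting from there, the same saddle point has a barrier of 23.5 kcal/mol in electronic energy above the complex of the two partners at ωB97M-V/def2-TZVP//B3LYP-D3(BJ)/def2-SVP in the gas phase. How far apart do the two zeros lie on the level of the geometries? There, counted from the complex of the two partners the barrier in electronic energy at B3LYP-D3(BJ)/def2-SVP in the gas phase is 9.8 kcal/mol higher than counted from the separated molecules. One caution: in a basis of this size each partner borrows the other's basis functions once the two are close, which lowers the complex and the transition state by a few kcal/mol against the separated molecules (basis-set superposition).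

Now keep the structures fixed and swap only the method for the energy. What does each one give? Side by side, the barrier in electronic energy above the separated molecules in the gas phase, always with the saddle point and the minima on both sides as optimised at B3LYP-D3(BJ)/def2-SVP, comes to 12.4 kcal/mol at B3LYP-D3(BJ)/def2-SVP, 17.5 kcal/mol at M06-2X/def2-TZVP, 17.3 kcal/mol at ωB97X-D/6-311+G(d,p) and 16.2 kcal/mol at ωB97M-V/def2-TZVP. Measured against the level of the geometries, in electronic energy in the gas phase, the change from B3LYP-D3(BJ)/def2-SVP to M06-2X/def2-TZVP//B3LYP-D3(BJ)/def2-SVP raises the barrier, counted from the separated molecules, by 5.1 kcal/mol. The second comparison runs the same way: in electronic energy in the gas phase, the change from B3LYP-D3(BJ)/def2-SVP to ωB97X-D/6-311+G(d,p)//B3LYP-D3(BJ)/def2-SVP raises the barrier, counted from the separated molecules, by 4.9 kcal/mol.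

Last, the far end of the path. The step shows a reaction energy in electronic energy between the minima at the two ends of the path at B3LYP-D3(BJ)/def2-SVP in the gas phase that comes to -40.2 kcal/mol. The ring closes with a reaction energy in electronic energy between the minima at the two ends of the path at ωB97M-V/def2-TZVP//B3LYP-D3(BJ)/def2-SVP in the gas phase that comes to -43.4 kcal/mol.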